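In `C[N-:3][N+:4]#[C:9]C(F)(F)F.c1coc(C[C:8]#[CH:2])n1>>C[n:3]1[n:4][c:9](C(F)(F)F)[c:8](Cc2ncco2)[cH:2]1` two bonds have to be made: C9-C8 and N3-C2. As drawn, from left to right, this step is a 1,3-dipolar cycloaddition of a nitrile imine to an alkyne.

What do the structures bring to these two bonds? On the left, N3 carries the methyl group and a negative formal charge, and N4 carries a positive one. N4 is joined to C9 by a triple bond, and C9 bears the trifluoromethyl group. In the alkyne, C8 and C2 share a triple bond. C2 is the terminal carbon with its hydrogen, and C8 bears the methylene link to a five-membered ring that holds oxygen and nitrogen.

What do the two new bonds build? On the right, N3, N4, C9, C8 and C2 make up a new five-membered ring, with C9 bonded to C8 and N3 bonded to C2.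

What shape do the reacting atoms take on the way there? At the saddle point they form a ring of five atoms. The saddle point and the minima on both sides were optimised at B3LYP-D3(BJ)/def2-SVP, and every other level here is a single point on those geometries.

How high is the barrier at the geometry's own level? What follows is electronic energy at B3LYP-D3(BJ)/def2-SVP in the gas phase, with each barrier counted from the separated molecules, wherever nothing else is named. The calculation gives a barrier of 3.5 kcal/mol at B3LYP-D3(BJ)/def2-SVP in the gas phase, in electronic energy, above the separated molecules. For the whole step there is a -117.9 kcal/mol reaction energy at B3LYP-D3(BJ)/def2-SVP in the gas phase, in electronic energy, between the separate, relaxed molecules of the two sides.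

What does M06-2X/6-311+G(d,p) assign to these same structures? Its single point yields a barrier of 8.1 kcal/mol at M06-2X/6-311+G(d,p)//B3LYP-D3(BJ)/def2-SVP in the gas phase, in electronic energy, above the separated molecules. From B3LYP-D3(BJ)/def2-SVP to M06-2X/6-311+G(d,p)//B3LYP-D3(BJ)/def2-SVP the barrier, counted from the separated molecules, rises by 4.6 kcal/mol; both barriers are in electronic energy in the gas phase. For the whole step, this single point yields a -117.4 kcal/mol reaction energy at M06-2X/6-311+G(d,p)//B3LYP-D3(BJ)/def2-SVP in the gas phase, in electronic energy, between the separate, relaxed molecules of the two sides.

And PBE0-D3(BJ)/def2-SVP, on the same structures? Here the saddle point comes out with a barrier of 3.5 kcal/mol at PBE0-D3(BJ)/def2-SVP//B3LYP-D3(BJ)/def2-SVP in the gas phase, in electronic energy, above the separated molecules. From B3LYP-D3(BJ)/def2-SVP to PBE0-D3(BJ)/def2-SVP//B3LYP-D3(BJ)/def2-SVP the barrier, counted from the separated molecules, moves by 0.0 kcal/mol: the two values count as about the same; both barriers are in electronic energy in the gas phase. The two sides of the step are then separated by a -128.8 kcal/mol reaction energy at PBE0-D3(BJ)/def2-SVP//B3LYP-D3(BJ)/def2-SVP in the gas phase, in electronic energy, between the separate, relaxed molecules of the two sides.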